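Bonds to make and break in `COC(=O)c1ccc([C:2]#[N+:7][CH-:6][C:8](C#N)=[CH2:1])cc1>>COC(=O)c1ccc([C:2]2=[N:7][CH:6]=[C:8](C#N)[CH2:1]2)cc1`: C2-C1 has to form, and none has to break.

As drawn, from left to right, this step is a 1,5-electrocyclisation of a C-vinyl nitrile ylide.

Note to self: walk the chain atom by atom, from C2 through N7, C6 and C8 to C1. C2 carries the benzene ring, with the ester group para to it. N7 has the formal plus and C6 the formal minus. C8 holds the cyano group, and C1 is a methylene end. The product holds a five-membered ring. The drawing also rewrites the chain: C2-N7 goes from a triple to a double bond, C6-C8 rises to a double bond, and C8-C1 drops to a single bond. C6-N7 is drawn single on both sides.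

Open questions. How far apart are the two ends at the saddle point, and how much of the new bond exists there? What has become of the triple bond and the double bond by then? Does C6-N7 stay a plain single bond along the way? What do the two closing atoms carry in charge? Then, how high is the climb, and where does the step end?

One convention for what comes next: the bond orders are of Wiberg's kind, in the IAO basis and the charges are IAO charges, at B3LYP-D3(BJ)/def2-SVP.

The optimised saddle structure has a C2-C1 distance of 2.46 Å at the transition state, to set beside a C2-C1 distance of 1.51 Å at the product end of the path. The new bond shows a bond order of 0.32 for C2-C1 at the transition state, and C2-C1 has covered 25% of the way to its product bond order. Along the chain, the calculation has a bond order of 1.88 for C2-N7 and a bond order of 1.50 for C8-C1. The two bonds around C6 stand at a bond order of 1.27 for C6-C8 and a bond order of 1.42 for C6-N7. The saddle point is early, and the path has a single stage.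

Now the two closing atoms, each from start to saddle point. The methylene end has a charge of -0.28 e on C1 at the reactant end of the path and then a charge of -0.31 e on C1 at the transition state. The other end of the new bond has a charge of -0.01 e on C2 at the reactant end of the path and then a charge of 0.05 e on C2 at the transition state.

On to the climb. For the energies, unless something else is named, an energy here is a free energy (low modes after Grimme, 1 M) at ωB97M-V/def2-TZVP on geometries from B3LYP-D3(BJ)/def2-SVP in the gas phase and a barrier is counted from the minimum at the reactant end of the path. One set of structures, the saddle point and the minima on both sides as optimised at B3LYP-D3(BJ)/def2-SVP, gives a barrier in free energy (low modes after Grimme, 1 M) above the minimum at the reactant end of the path in the gas phase of 11.5 kcal/mol at B3LYP-D3(BJ)/def2-SVP, 11.0 kcal/mol at B3LYP-D3(BJ)/def2-TZVP, 11.3 kcal/mol at M06-2X/6-31G(d), 10.0 kcal/mol at PBE0-D3(BJ)/def2-TZVP and 9.4 kcal/mol at ωB97M-V/def2-TZVP.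

What does a polar continuum do to the barrier? Going from the gas phase to the SMD (solvation model based on density) continuum model of acetonitrile at B3LYP-D3(BJ)/def2-SVP, in electronic energy, moves the barrier, counted from the reactant at its lowest located minimum, by 1.0 kcal/mol: the two values count as about the same.

Last question, the end of the step: the calculation arrives at a reaction energy that comes to -50.3 kcal/mol in free energy (low modes after Grimme, 1 M) between the minima at the two ends of the path at ωB97M-V/def2-TZVP//B3LYP-D3(BJ)/def2-SVP in the gas phase.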